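In `COC(=O)C[C:6](=[CH2:2])[CH2:1][O:5][C:8]#[N:3]>>COC(=O)C[C:6]([CH2:2][N:3]=[C:8]=[O:5])=[CH2:1]`, the methylene carbon C1 bears the oxygen O5, and O5 bears C8, the carbon of a cyano group whose nitrogen is N3. C1 is joined to C6, the inner carbon of an alkene whose outer end is the methylene carbon C2, and C6 also carries a methylene link to a methyl ester. As drawn, from left to right, this step is a [3,3]-sigmatropic rearrangement of an allylic cyanate or thiocyanate to an isocyanate or isothiocyanate. The new bond is N3-C2, from the nitrogen of the cyano group to the alkene's outer carbon, which bears two hydrogens and no other substituent. O5-C1 breaks. C6-C2 drops to a single bond and C1-C6 rises to a double bond, leaving C1 as the terminal methylene of the product. In the cyano unit, N3-C8 drops from a triple to a double bond and C8-O5 rises to a double bond, and N3, C8 and O5 make up the isocyanate group on C2. At the saddle point, the reacting atoms O5, C8, N3, C2, C6 and C1 form a ring of six atoms. The structures are the gas-phase ones throughout, and a solvent model is laid on them in single-point calculations; the barriers told here are electronic energies, all at B3LYP-D3(BJ)/def2-SVP; barriers are heights above the reactant at its lowest located minimum. This step's barrier is 14.9 kcal/mol in a conductor-like polarizable continuum model of acetonitrile and 13.8 kcal/mol in the SMD (solvation model based on density) continuum model of acetonitrile: the change of model shifts the barrier by -1.1 kcal/mol. Across the 384 steps counted in this class, this change of model moves the barrier by -0.7 kcal/mol in the median; -1.3 kcal/mol to -0.3 kcal/mol covers eight of ten steps; this step, itself counted, lies within that span. Should a further step of the class come up, its barrier in the conductor-like model of acetonitrile less 0.7 kcal/mol stands for the one in the SMD model of acetonitrile; the margin that goes with the estimate is 0.6 kcal/mol (so far does the span reach from its median); the margin is on the shift alone, not on how true either model is; the margin of this class is larger than half of its median shift (0.6 kcal/mol against 0.7 kcal/mol): in eight of ten counted steps the barrier shifts the same way, by -1.3 kcal/mol at one end and -0.3 kcal/mol at the other. With this step's own numbers the rule reads 14.9 kcal/mol less 0.7 kcal/mol, or 14.2 kcal/mol; the calculation in the SMD model of acetonitrile gives 13.8 kcal/mol, so that 0.4 kcal/mol lies between the two, inside the margin; with nothing taken off the gap would be 1.1 kcal/mol.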